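`COC(=O)C[c:7]1[n:4][n:3][cH:11][n:9][n:1]1.[CH:2]#[CH:10]>>COC(=O)C[C@@:7]12[N:4]=[N:3][C@@H:11]([N:9]=[N:1]1)[CH:10]=[CH:2]2`

`COC(=O)C[c:7]1[n:4][n:3][cH:11][n:9][n:1]1.C[C:10]#[CH:2]>>COC(=O)C[C@@:7]12[N:4]=[N:3][C@@H:11]([N:9]=[N:1]1)[C:10](C)=[CH:2]2`

The two reactions drawn here belong to one class: read from left to right, each is a Diels-Alder reaction of an azine with an alkyne.

One group separates the two drawings: C10 of the alkyne carries a hydrogen in the hydrogen member and a methyl group in the methyl member. The alkyne is ethyne in the hydrogen member and propyne in the methyl member, and its other carbon, C2, bears a hydrogen in both. The second molecule is the same in both members: a tetrazine, a six-membered ring of four nitrogens and two carbons, running C7, N4, N3, C11, N9, N1. C11 bears a hydrogen, and C7 bears a methylene group that leads on to a methyl ester. Two new bonds form, C7-C2 and C11-C10, and no bond is drawn as breaking. The alkyne bridges the two ring carbons across the ring. C2-C10 goes from a triple bond to a double bond. N1-N9 and N4-N3 rise to double bonds, while C7-N1, C7-N4, N9-C11 and N3-C11 drop to single bonds. The changed group stands directly on C10, an atom that takes part in a new bond. Each product is a cage: C7 and C11 are its bridgeheads, linked by three bridges of two atoms each.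

Both levels use one set of geometries, optimised at B3LYP-D3(BJ)/def2-SVP; the barriers are given in electronic energy, in the gas phase; at 1.0 kcal/mol or less a gap counts as too close to call; the two barriers have the same kind of zero: the separated molecules.

At B3LYP/def2-SVP, the hydrogen member has a barrier of 18.5 kcal/mol and the methyl member one of 20.2 kcal/mol: the hydrogen member has the lower barrier, by 1.7 kcal/mol.

The hydrogen member's barrier stands at 11.1 kcal/mol and the methyl member's at 11.5 kcal/mol at B3LYP-D3(BJ)/def2-SVP, a gap of 0.4 kcal/mol: too close to call.

The hydrogen member's barrier moves by -7.4 kcal/mol from B3LYP/def2-SVP to B3LYP-D3(BJ)/def2-SVP, the methyl member's by -8.7 kcal/mol; with its sign, as the methyl member's barrier less the hydrogen member's, the gap reads +1.7 kcal/mol and then +0.4 kcal/mol: a move of 1.3 kcal/mol.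

Over 50 counted pairs, made of 50 reactions of this class, by size, the median move is 8.0 kcal/mol for a barrier and 0.9 kcal/mol for a gap, and eight gaps of ten move by 1.2 kcal/mol or less; of the 28 pairs whose gap is called at B3LYP/def2-SVP, the order at B3LYP-D3(BJ)/def2-SVP is the same in 15, the reverse in none and too close to call in 13; this pair is among those counted.

Where a further pair of the class comes in, the gap at B3LYP/def2-SVP stands for the gap at B3LYP-D3(BJ)/def2-SVP, give or take 1.2 kcal/mol in eight cases of ten; against a gap's 0.9 kcal/mol, a barrier's own median move is 8.0 kcal/mol: twice as much or more; these numbers leave aside how near either level comes to the truth.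

Worked on this pair: a move of 1.3 kcal/mol, beyond the allowance of 1.2 kcal/mol; the pair's order, called at B3LYP/def2-SVP, comes too close to call at B3LYP-D3(BJ)/def2-SVP.

How often such an estimate holds was counted on some computed cases of the class; for further cases it may hold less often.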